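How far apart are this step's barriers in the two kinds of calculation, and what do I allow for on a next step of its class?

Let us start from the drawing: `C=[C:5]=[C:1]([C-:8]=[NH2+:2])[C:3](N)=O>>C=[C:5]=[C:1]=[C:8]([C:3](N)=O)[NH2:2]`. C1 is the inner end of two cumulated double bonds that run from a methylene end through C5, and it carries two groups. One is a primary amide group, attached through its carbonyl carbon C3. The other is C8, which bears no hydrogen and a formal negative charge and is double-bonded to N2; N2 holds two hydrogens and a formal positive charge. In this step a carbon-carbon bond forms, a carbon-carbon bond breaks, a carbon-carbon single bond becomes a double bond and a carbon-nitrogen double bond becomes a single bond; the steps of its class, steps that start from one molecule, taken from a public data set and computed anew, all share this pattern of bonds between the same elements. In the steps of one class the same bonds change and the same ones share an atom; the members have at most 10 non-hydrogen atoms.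

Now the same changes by label. C3-C8 forms and C3-C1 breaks, which takes the amide group from C1 onto C8. C8-N2 drops to a single bond, and C8-C1 rises to a double bond. The two formal charges are gone from the product, where N2 is a neutral amino group. That product has a chain of three cumulated double bonds from the methylene end to C8, and C8 now bears the amino group and the amide group. At the saddle point, three of the five labelled atoms form a ring, and the other labelled atoms lie outside it.

Gas phase, electronic energies, barriers from the minimum at the reactant end of the path; the geometries come from B3LYP-D3(BJ)/def2-SVP. This step's barrier is 40.4 kcal/mol at B3LYP-D3(BJ)/def2-SVP and 44.3 kcal/mol at ωB97M-V/def2-TZVP: it moves by +3.9 kcal/mol. Its class, 137 steps computed alike, has a median of +3.5 kcal/mol for that change, with eight of ten from +1.8 kcal/mol to +5.4 kcal/mol: this step lies inside that span. What carries over to a next step computed alike is the barrier at B3LYP-D3(BJ)/def2-SVP plus the class's median, with an allowance of 1.9 kcal/mol, as an estimate of the barrier at ωB97M-V/def2-TZVP: of the steps counted, eight of ten or more bear that out. This step's own two misses: 3.9 kcal/mol with nothing added, 0.4 kcal/mol with the median added (43.9 kcal/mol against 44.3 kcal/mol); the second is within the allowance. This step belongs to the 137 steps counted.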